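Student: How does the substrate end up joined to the fluorobenzyl bromide in this step?

Tutor: Let's begin with the drawing: `[O-:2][c:9]1nnc(o1)-c1ccc(cc1)OCc1ccccc1.c1([CH2:1][Br:4])ccc(F)cc1>>c1cccc(COc2ccc(-c3nn[c:9](o3)[O:2][CH2:1]c3ccc(F)cc3)cc2)c1.[Br-:4]`. On the left, O2 carries the negative charge and sits on C9, a carbon of a five-membered ring that holds two nitrogens and one oxygen. C9 is bonded to one of those nitrogens and to the ring oxygen. The other ring carbon carries an aryl group with a benzyloxy substituent. In the second reactant, C1 is a methylene carbon bonded to Br4 and to a benzene ring, and the fluorine on that ring stands para to C1. Compare the two sides of the arrow: one bond forms, O2-C1, and one breaks, C1-Br4, which leaves bromide as the second product.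

What happens here is an SN2 attack on an alkyl halide by an aryloxide.

That leaves some open questions. Do O2 and Br4 stand opposite each other across C1 at the saddle point? How long are the two bonds there? Which partner gives up charge?

Take the two outer pictures. The optimised structures have C1-Br4 measuring 1.99 Å at the path's reactant end and O2-C1 at 1.48 Å at the path's end. Between them lies the saddle point, and the calculation shows O2-C1 of length 1.96 Å and C1-Br4 at 2.59 Å at the transition state. The three atoms make an angle O2-C1-Br4 of 165° in the transition state.

For what comes next, Wiberg bond orders and charges come from GFN2-xTB. How much of each bond is present in that picture? We find a bond order of 0.34 for O2-C1 in the transition state beside a bond order of 0.41 for C1-Br4. Drawn single on both sides of the arrow, O2-C9 comes out with a bond order of 1.34 for O2-C9.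

And the charge? The substrate has given up charge at the saddle point, and the fluorobenzyl bromide has taken up charge at the saddle point.

Now for the energy. Here, barriers count from the complex of both partners, as gas-phase electronic energy, save where noted. The neural network potential OrbMol v2 yielded the energies and structures. How high is the climb? This step carries a barrier that comes to 17.4 kcal/mol. The path was traced from one starting conformer. The potential mimics ωB97M-V with def2-TZVPD.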